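`Fc1ccc([NH2+:4][BH3-:3])cc1.C[N:9]=[CH2:8]>>Fc1ccc([NH:4][BH2:3])cc1.C[NH:9][CH3:8]`

`CCC[NH2+:4][BH3-:3].C[N:9]=[CH2:8]>>CCC[NH:4][BH2:3].C[NH:9][CH3:8]`

The two reactions shown share their class: either one, taken from left to right as drawn, is a transfer of two hydrogens from an amine borane to an imine.

Both reactions share the imine on the left-hand side and, on the right-hand side, the amine that bears the former H4 on N9 and the former H3 on C8; the same six named atoms, H4, H3, B3, N4, C8 and N9, take part in each. Beside the imine stands the amine borane of each member, in which N4 bears H4 and a formal positive charge, and B3 bears H3 and a formal negative charge. Beside the amine on the right-hand side stands a molecule with both of these formal charges gone. H4-N9 forms and H3-C8 forms, H4-N4 breaks and B3-H3 breaks, and C8-N9 drops to a single bond. The one group that is changed is the group on N4. The 4-fluorophenyl member has a ring there, bound through a ring carbon, with the fluorine at the ring position opposite that carbon; the propyl member has an unbranched chain of three carbons, bound through its end carbon. On each side of both reactions, this group sits directly on N4, an atom whose bonds change, and N4 alone separates it from B3.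

Lower means further towards the negative; at 1.0 kcal/mol or less apart, two reaction energies are too close to call; the four reaction energies are computed at B3LYP-D3(BJ)/def2-SVP for the gas phase; reactants and products keep the structures optimised at B3LYP-D3(BJ)/def2-SVP, where their harmonic frequencies are computed as well; both reaction energies are defined alike: the difference between the separate, relaxed molecules of the two sides, with the left-hand side subtracted; free energy is meant at 298.15 K, with each molecule as an ideal gas at 1 atm.

The 4-fluorophenyl member has a reaction energy of -35.1 kcal/mol in electronic energy, the propyl member one of -29.7 kcal/mol, so that the 4-fluorophenyl member lies 5.4 kcal/mol lower.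

For the reaction energy in free energy the calculation returns -32.2 kcal/mol for the 4-fluorophenyl member and -28.0 kcal/mol for the propyl member; the two differ by 4.2 kcal/mol, with the 4-fluorophenyl member the lower.

Subtracting the 4-fluorophenyl member's reaction energy from the propyl member's gives the energy of a formal exchange: the propyl member's reaction forwards, the 4-fluorophenyl member's backwards.

The shifts from electronic energy to free energy are +2.9 kcal/mol (the 4-fluorophenyl member) and +1.7 kcal/mol (the propyl member); the difference reads +5.4 kcal/mol in electronic energy and +4.2 kcal/mol in free energy and so changes by 1.2 kcal/mol.

In this class, where 152 pairs of 126 reactions are counted, one reaction energy shifts by 2.0 kcal/mol and a pair's difference by 0.4 kcal/mol (median sizes); in eight pairs out of ten the difference changes by 0.8 kcal/mol at most; a lower member can be named in electronic energy in 96 pairs: in free energy the same member is lower in 84, the other in none, and the call is too close in 12; this pair was itself counted for the class.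

If a pair is a new one of this class, the difference in free energy can be put equal to the one in electronic energy, a rule that is off by 0.8 kcal/mol or less eight times out of ten; the ranking is kept in 84 of 96 ranked pairs; for a single reaction energy the median shift is 2.0 kcal/mol: at least twice a difference's 0.4 kcal/mol; the accuracy of the harmonic treatment is not what these counts test.

This pair's own difference changes by 1.2 kcal/mol between the two settings, outside the rule's 0.8 kcal/mol; and the 4-fluorophenyl member keeps the lower reaction energy from electronic energy to free energy.

How often such an estimate holds was counted on some computed cases of the class; for further cases it may hold less often.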